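What happens to the atoms when this alcohol meets this imine, and how high is the barrier?

Start with what sits on the reacting atoms in `[CH3:4][OH:1].C/[N:5]=[CH:7]/c1ccccc1Cl>>[CH2:4]=[O:1].C[NH:5][CH2:7]c1ccccc1Cl`. As drawn, from left to right, this step is an uncatalysed transfer of two hydrogens from an alcohol to an imine.

The alcohol `[CH3:4][OH:1]` is methanol. Its carbon, C4, bears three hydrogens, H4 among them, and the oxygen O1, and O1 bears H1. Of the three hydrogens on C4, the reaction draws on H4 alone.

The imine `C/[N:5]=[CH:7]/c1ccccc1Cl` has its double bond between N5 and C7. N5 bears a methyl group. C7 bears one hydrogen and a benzene ring, and that ring carries a chlorine on the carbon next to the one joined to C7. All the molecules are neutral as drawn, with no formal charge on any atom.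

The reacting atoms are therefore C4 and O1 in methanol, C7 and N5 in the imine, and the two hydrogens H1 and H4. Now take the bonds one at a time. On the methanol side, two bonds break: H4-C4 and O1-H1. On the imine side, two bonds form: H4-C7 puts H4 on the carbon, and H1-N5 puts H1 on the nitrogen. C4-O1 rises to a double bond, and C7-N5 drops to a single bond. The methyl group on N5, the ring and its chlorine take part in none of these changes.

The products are formaldehyde, `[CH2:4]=[O:1]`, whose C4 now bears two hydrogens and a double bond to O1, and the secondary amine `C[NH:5][CH2:7]c1ccccc1Cl`, whose C7 now bears the former H4 and whose N5 now bears the former H1.

Counted from the separated molecules; in this class two molecules meet at the saddle point; all at B3LYP-D3(BJ)/def2-SVP in the gas phase, the geometries and harmonic frequencies too. Zero-point energy is what a molecule's vibrations keep at absolute zero; a barrier takes in its change from starting point to saddle point. This reaction's barrier: 19.7 kcal/mol in electronic energy, 18.3 kcal/mol with zero-point energy; the correction is -1.4 kcal/mol. 76 reactions counted for the class: a median correction of -1.3 kcal/mol, four in five between -2.0 kcal/mol and -0.7 kcal/mol. For a further reaction of the class: its electronic barrier less 1.3 kcal/mol, margin 0.7 kcal/mol: enough in at least four of five counted reactions. Here: 18.4 kcal/mol with the median correction, 18.3 kcal/mol by the calculation: 0.1 kcal/mol apart, inside the margin. On the same geometries the more reliable ωB97M-V/def2-TZVP gives this step an electronic barrier of 29.9 kcal/mol.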